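`CC1(N)[CH2:1][CH:2]1[OH:8].[CH2:6]=[CH2:4]`

What can you read off the drawing at the reacting atoms? C2 bears a hydroxyl group, O8 with H8, and C1 is a ring methylene, while the third ring carbon, next to both, carries a methyl group and an amino group: `CC1(N)[CH2:1][CH:2]1[OH:8].[CH2:6]=[CH2:4]>>CC(N)([CH2:1][CH2:4][CH3:6])[CH:2]=[O:8]`. This step is classed by the bonds that change in it: a carbon-carbon bond forms, a carbon-hydrogen bond forms, a carbon-carbon bond breaks, a hydrogen-oxygen bond breaks, a carbon-oxygen single bond becomes a double bond and a carbon-carbon double bond becomes a single bond; the other members are steps that start from two molecules, taken from a public data set and computed anew, that share this pattern. Of a structure only the changing bonds, and which of them have an atom in common, decide on membership; 10 non-hydrogen atoms is the largest member's size. What are the two molecules, then? You have `CC1(N)[CH2:1][CH:2]1[OH:8]`, a three-membered ring of carbon atoms, and `[CH2:6]=[CH2:4]`, ethylene, whose two methylene ends, C4 and C6, are joined by a double bond and carry no substituent. Which bonds change? In the ring, C1-C2 breaks, and the ring opens. C1-C4 forms, and this joins the ring methylene to one end of the ethylene. At the other end, C6-H8 forms and O8-H8 breaks, which you can see from a hydrogen standing on O8 at the left of the arrow and an extra hydrogen on C6 at the right. C4-C6 drops to a single bond, and C2-O8 rises to a double bond. At the saddle point the reacting atoms C1, C2, O8, H8, C6 and C4 form a ring of six atoms. And what is new in the product, `CCCC(C)(N)C=O`? The carbon with the methyl and amino groups now bears a formyl group and an open propyl chain. B3LYP-D3(BJ)/def2-SVP for energies, geometries and harmonic frequencies alike, ideal gases at 298.15 K and 1 atm each; in this class two molecules meet at the saddle point, and barriers count from the separated molecules. Zero-point energy, thermal enthalpy and entropy all change on the way up; the first two changes, and minus the temperature times the third, make the electronic barrier a free energy of activation. In free energy the barrier of this step reads 47.3 kcal/mol, in electronic energy 38.4 kcal/mol: they differ by the correction, +8.9 kcal/mol. At the saddle point the two partners travel and tumble as one body; the free motion that is lost shows in the entropy term, +11.4 kcal/mol by itself. Counted over 67 of the class's steps, the correction has a median of +9.3 kcal/mol; the middle four fifths reach from +7.6 kcal/mol to +10.8 kcal/mol; the step told here lies inside that range. A margin of 1.7 kcal/mol around the electronic barrier plus 9.3 kcal/mol took in at least four in five of these steps: keep it for a further step. Here: 38.4 kcal/mol plus 9.3 kcal/mol makes 47.7 kcal/mol, against 47.3 kcal/mol computed: 0.4 kcal/mol apart, inside the margin. With the geometries unchanged, a better level, ωB97M-V/def2-TZVP, gives this step an electronic barrier of 45.9 kcal/mol.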